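Student: For `C1CC12[CH:5]=[CH:9][CH:3]=[CH:7]2.N#C[C:2]#[C:1]C#N>>N#C[C:2]1=[C:1](C#N)[C@H:7]2C3(CC3)[C@@H:5]1[CH:9]=[CH:3]2`, which bonds have to be made and broken, and what barrier does the calculation give for this step?

Tutor: C5-C2 and C7-C1 have to be made, and no bond has to be broken. As drawn, from left to right, this step is a Diels-Alder reaction with an alkyne as the dienophile. In the diene, a five-membered carbon ring, C5-C9 and C3-C7 are the double bonds and C9-C3 is the single bond between them. C5 and C7 each carry one hydrogen and are both attached to the remaining ring atom, a spiro carbon that also belongs to a three-membered ring with two methylene groups. The alkyne has the triple bond C2-C1, and C2 and C1 each carry a cyano group. In the product, C5-C9 and C3-C7 drop to single bonds, C9-C3 rises to a double bond, and C2-C1 drops to a double bond. The new six-membered ring holds C5, C2, C1, C7, C3 and C9, and the spiro carbon spans C5 and C7 as a one-atom bridge. On geometries from B3LYP-D3(BJ)/def2-SVP throughout: electronic energies in the gas phase, with barriers from the separated molecules. From B3LYP-D3(BJ)/def2-SVP to ωB97M-V/def2-TZVP this step's barrier goes from 7.0 kcal/mol to 10.7 kcal/mol: by +3.7 kcal/mol. In its class the 377 steps computed alike have a median move of +6.2 kcal/mol; eight of ten moves range from +4.8 kcal/mol to +8.3 kcal/mol: this step lies under the lower end of that span. On a next step computed alike the B3LYP-D3(BJ)/def2-SVP barrier and the class's median together estimate the barrier that ωB97M-V/def2-TZVP would give, allowance 2.1 kcal/mol: in eight of ten cases or more a counted step stayed within the allowance. If nothing is added, this step's barrier at B3LYP-D3(BJ)/def2-SVP is 3.7 kcal/mol off the one at ωB97M-V/def2-TZVP; the median puts the sum at 13.2 kcal/mol, a distance of 2.5 kcal/mol: outside the allowance. This step belongs to the 377 steps counted.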